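What the forecaster could see: the two structures, the bonds that change, the level, the medium and what was asked. What it could not see: any number of the calculation. So these notes start where it started, with the drawing. The reaction as drawn is `C[CH:5]=[N+:9]=[N-:1].CCS[CH:2]=[CH2:7]>>CCS[C@H:2]1[C@@H:5](C)[N:9]=[N:1][CH2:7]1`. As drawn, from left to right, this step is a 1,3-dipolar cycloaddition of a diazo compound to an alkene. Partner A is `C[CH:5]=[N+:9]=[N-:1]`, which bears N1, C5 and N9, and partner B is `[CH2:7]=[CH:2]SCC`, which bears C2 and C7.

Reading the structures: partner A is a chain of three atoms, C5, N9 and N1, with a methyl group on C5. N9 carries the formal plus charge and N1 the formal minus. In partner B, C2 and C7 are joined by the double bond, C2 carries the sulfur of the ethylthio group, and C7 is a bare methylene end. Two bonds form, C5-C2 and N1-C7, so a five-membered ring closes from C5, N9, N1, C7 and C2. C5-N9 drops to a single bond, and so does C2-C7. In the product the methyl group stays on C5, the ethylthio group stays on C2, and N9 and N1 are joined by a double bond.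

Now the forecaster's reasoning from those structures. The forecaster reasoned that C5 should be the nucleophilic end of the dipole and N1 the electrophilic end. It reasoned that the sulfur lone pair should push electron density onto C7. It then mistakenly took the natural polarity match to pair C5 with C7 and N1 with C2, though these polarities in fact pair the electrophilic N1 with the electron-rich C7, and C5 with C2. From that mistaken premise, the forecaster reasoned that the drawn pairing of C5 with C2 and N1 with C7 should be a mismatch. It therefore expected poorly paired orbital coefficients and a barrier above that of the other orientation. The forecaster thought the polarizability of sulfur should give some compensation. The forecaster concluded with one expected figure for the barrier.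

For the forming bonds, it expected both distances at the transition state to stay long. The forecaster reasoned that N1-C7 should be somewhat more developed than C5-C2, since C7 would be the electron-rich end. The forecaster reasoned that two new sigma bonds from a pi bond and a dipole should make the step strongly exothermic. That should put the transition state early on the path.

Then the calculation. Convention for the energies in these notes: unless something else is named, an energy here is an electronic energy at M06-2X/def2-TZVP on geometries from B3LYP-D3(BJ)/def2-SVP in the gas phase and a barrier is counted from the separated molecules. For the height of the climb, the calculation gives a barrier of 18.1 kcal/mol in electronic energy above the separated molecules at M06-2X/def2-TZVP//B3LYP-D3(BJ)/def2-SVP in the gas phase. The blind forecast of 16.0 kcal/mol for the barrier in electronic energy above the separated molecules at M06-2X/def2-TZVP//B3LYP-D3(BJ)/def2-SVP in the gas phase came out 2.1 kcal/mol too low. Next comes a reaction energy that comes to -34.3 kcal/mol in electronic energy between the separate, relaxed molecules of the two sides at M06-2X/def2-TZVP//B3LYP-D3(BJ)/def2-SVP in the gas phase. Between the two ends, the path has a single stage.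

On to the geometry of the saddle point. The optimised structure has C5-C2 measuring 2.26 Å at the transition state, and the forecast of 2.32 Å for C5-C2 came out 0.06 Å too long, which counts as a hit. At the nitrogen end of the new ring, the same structure has N1-C7 measuring 2.23 Å, and the forecast of 2.22 Å for N1-C7 came out 0.01 Å too short, which counts as a hit. For scale, the finished ring has C5-C2 measuring 1.54 Å at the product end of the path and N1-C7 measuring 1.49 Å.

Definitions before going on: by bond order is meant the Wiberg bond order in the IAO basis, by charge the IAO charge, at B3LYP-D3(BJ)/def2-SVP. The bond order of C5-C2 at the transition state, 0.35, and that of N1-C7, 0.34, are about the same. The old bonds show a C5-N9 bond order of 1.26 at the transition state, a C2-C7 bond order of 1.55 and an N9-N1 bond order of 2.25. On the frontier orbitals of the partners, the gap from the HOMO of partner B to the LUMO of partner A at B3LYP-D3(BJ)/def2-SVP, 4.6 eV, is smaller than the gap from the HOMO of partner A to the LUMO of partner B at B3LYP-D3(BJ)/def2-SVP, 5.9 eV. As for charge, partner A has given up 0.07 e of charge at the transition state, and partner B has taken up 0.07 e of charge at the transition state.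

Last question, the position of the saddle point along the path. C5-C2 stands at 36% of its change in bond order at the transition state, and N1-C7 stands at 34% of its change in bond order. At the transition state, C5-C2 and N1-C7 are about equally far along. On average the two forming bonds stand at 35% of their change in bond order at the transition state. The blind forecast that the transition state would be early holds: the transition state is early.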